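Which groups flank the reacting atoms? The drawing answers that much: `C[S@@:4](=[O:8])[S:5][CH:2](C1OCCO1)C1OCCO1>>C[S:4][OH:8].C1COC([C:2](C2OCCO2)=[S:5])O1`. A methyl group and O8 sit on S4, S4 is bonded to S5, and S5 is bonded to C2. C2 bears H2 and two dioxolane rings, each attached through its acetal carbon.

The step drawn here, read from left to right, is a syn elimination of a thiosulfinate over five centres, giving a thiocarbonyl compound and a sulfenic acid.

What must change? H2-O8 forms, while H2-C2 and S5-S4 break. C2-S5 rises to a double bond, and S4-O8 drops to a single bond. At the transition state H2, C2, S5, S4 and O8 form a ring of five atoms. None of this tells how high the path climbs or where it ends.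

The forecaster reasoned that the barrier should resemble those of cyclic eliminations through a ring of five atoms with a sulfur-sulfur bond stretching. The acetal carbons were expected to loosen H2 and to lower the barrier. The forecaster reasoned that a carbon-hydrogen bond and a weak sulfur-sulfur bond would be traded for an oxygen-hydrogen bond and a carbon-sulfur pi bond. That pi bond should be weak and the thiocarbonyl product should be high in energy. The sulfenic acid should be somewhat unstable, and the step should therefore be uphill in electronic energy.

Before any figure can be trusted, its terms have to be fixed. What follows is electronic energy at ωB97M-V/def2-TZVP on geometries from B3LYP-D3(BJ)/def2-SVP in the gas phase, with each barrier counted from the reactant at its lowest located minimum, wherever nothing else is named. How high is the climb on those terms? The calculation arrives at a 27.1 kcal/mol barrier in electronic energy above the reactant at its lowest located minimum at ωB97M-V/def2-TZVP//B3LYP-D3(BJ)/def2-SVP in the gas phase. The blind forecast of 27.0 kcal/mol for the barrier in electronic energy above the reactant at its lowest located minimum at ωB97M-V/def2-TZVP//B3LYP-D3(BJ)/def2-SVP in the gas phase proved 0.1 kcal/mol too low, which counts as a hit.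

From which point is that climb counted? The minimum at the reactant end of the path is a starting point of its own, and from there the calculation has a 25.8 kcal/mol barrier in electronic energy above the minimum at the reactant end of the path at ωB97M-V/def2-TZVP//B3LYP-D3(BJ)/def2-SVP in the gas phase.

Does the figure depend on the method? The same structures answer at several levels: the barrier in electronic energy above the reactant at its lowest located minimum in the gas phase, always with the saddle point and the minima on both sides as optimised at B3LYP-D3(BJ)/def2-SVP, comes to 16.5 kcal/mol at B3LYP-D3(BJ)/def2-SVP, 18.6 kcal/mol at B3LYP/6-31G(d), 20.3 kcal/mol at M06-2X/6-311+G(d,p), 20.4 kcal/mol at M06-2X/6-31G(d) and 27.1 kcal/mol at ωB97M-V/def2-TZVP. Set against the level of the geometries, the shifts can be stated one at a time. For the first hybrid functional without dispersion, from B3LYP-D3(BJ)/def2-SVP to B3LYP/6-31G(d)//B3LYP-D3(BJ)/def2-SVP the barrier, counted from the reactant at its lowest located minimum, rises by 2.1 kcal/mol; both barriers are in electronic energy in the gas phase. With the small basis, from B3LYP-D3(BJ)/def2-SVP to M06-2X/6-31G(d)//B3LYP-D3(BJ)/def2-SVP the barrier, counted from the reactant at its lowest located minimum, rises by 3.9 kcal/mol; both barriers are in electronic energy in the gas phase. With the large basis, from B3LYP-D3(BJ)/def2-SVP to M06-2X/6-311+G(d,p)//B3LYP-D3(BJ)/def2-SVP the barrier, counted from the reactant at its lowest located minimum, rises by 3.8 kcal/mol; both barriers are in electronic energy in the gas phase.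

And a surrounding continuum? For one solvent, the barrier, counted from the reactant at its lowest located minimum, moves by 0.6 kcal/mol on the way from the gas phase into a conductor-like polarizable continuum model of toluene, at B3LYP-D3(BJ)/def2-SVP, in electronic energy: the two values count as about the same; the barrier, counted from the reactant at its lowest located minimum, moves by 0.0 kcal/mol on the way from the gas phase into the SMD (solvation model based on density) continuum model of toluene, at B3LYP-D3(BJ)/def2-SVP, in electronic energy: the two values count as about the same. For the other, the barrier, counted from the reactant at its lowest located minimum, moves by 1.0 kcal/mol on the way from the gas phase into a conductor-like polarizable continuum model of acetonitrile, at B3LYP-D3(BJ)/def2-SVP, in electronic energy: the two values count as about the same; the barrier, counted from the reactant at its lowest located minimum, moves by 0.4 kcal/mol on the way from the gas phase into the SMD (solvation model based on density) continuum model of acetonitrile, at B3LYP-D3(BJ)/def2-SVP, in electronic energy: the two values count as about the same.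

Where does the step lead? The path shows a 16.6 kcal/mol reaction energy in electronic energy between the minima at the two ends of the path at ωB97M-V/def2-TZVP//B3LYP-D3(BJ)/def2-SVP in the gas phase. It also shows a 6.7 kcal/mol reaction energy in electronic energy between the minima at the two ends of the path at B3LYP-D3(BJ)/def2-SVP in the gas phase. Separation brings a 26.2 kcal/mol reaction energy in electronic energy between the separate, relaxed molecules of the two sides at ωB97M-V/def2-TZVP//B3LYP-D3(BJ)/def2-SVP in the gas phase. The blind forecast of 6.0 kcal/mol for the reaction energy in electronic energy between the separate, relaxed molecules of the two sides at ωB97M-V/def2-TZVP//B3LYP-D3(BJ)/def2-SVP in the gas phase proved 20.2 kcal/mol too low.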